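`Clc1ccccc1[C:8]1=[CH:5][CH2:6][CH:3]=[CH:9][CH2:4]1`

A chlorophenyl group, its chlorine on the ring carbon next to the point of attachment, sits on C8, and C8 is bonded to the methylene carbon C4: `Clc1ccccc1[C:8]1=[CH:5][CH2:6][CH:3]=[CH:9][CH2:4]1>>Clc1ccccc1-[c:8]1[cH:5][cH:6][cH:3][cH:9][cH:4]1.[H][H]`. The step drawn here, read from left to right, is a loss of dihydrogen from a cyclohexa-1,4-diene to an arene.

Besides the chlorophenyl ring, the reactant has one six-membered ring of carbon atoms, which runs C8, C5, C6, C3, C9, C4 and back to C8. Its two double bonds are C5-C8 and C9-C3. The two methylene carbons, C6 and C4, stand opposite each other in this ring and separate the double bonds. C6 carries H6 and a second hydrogen; C4 carries H4 and a second hydrogen. C6 lies between C5 and C3, each of which bears one hydrogen. C4 lies between C9, which bears one hydrogen, and C8, which bears the chlorophenyl group in place of a hydrogen. Two bonds to hydrogen break, H6-C6 and C4-H4, one at each methylene carbon. One bond forms, H6-H4, and it makes dihydrogen. Within the ring, the bonds C6-C5, C6-C3, C8-C4 and C4-C9, single as drawn in the reactant, gain double-bond character. The bonds C5-C8 and C9-C3, double as drawn in the reactant, lose double-bond character. The chlorophenyl ring and its chlorine take no part in these changes. The other product holds a new benzene ring, with one hydrogen on each of C6 and C4, joined through C8 to the chlorophenyl ring.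

B3LYP-D3(BJ)/def2-SVP, gas phase, for energies, geometries and harmonic frequencies alike; in this class one molecule passes through the saddle point, and both barriers count from the reactant at its lowest located minimum. Vibrations keep half a quantum each even at absolute zero: the zero-point energy; its change on the way to the saddle point goes into the barrier. This reaction's barrier: 46.7 kcal/mol in electronic energy, 42.2 kcal/mol with zero-point energy; the correction is -4.5 kcal/mol. Four in five of 74 counted reactions of the class show a correction from -5.0 kcal/mol to -4.4 kcal/mol, median -4.6 kcal/mol. Taking 4.6 kcal/mol off the electronic barrier of each of these reactions gave the one with zero-point energy to within 0.4 kcal/mol in at least four cases in five: the margin to keep. What the median correction gives here, 42.1 kcal/mol, misses the computed 42.2 kcal/mol by 0.1 kcal/mol: inside the margin.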